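Look first at what is drawn. Which groups sit on or next to the reacting atoms? The alkyne `[CH:1]#[C:6]C(C)C` carries an isopropyl group on C6 and a hydrogen on C1. The diazo compound `CC[CH:8]=[N+:2]=[N-:7]` carries an ethyl group and a hydrogen on C8; call this the ethyl member. In the hydrogen member the partner is `[CH2:8]=[N+:2]=[N-:7]`, with two hydrogens on C8. The alkyne stays the same. Here is the ethyl reaction as drawn: `CC[CH:8]=[N+:2]=[N-:7].CC(C)[C:6]#[CH:1]>>CC[C@H:8]1[N:2]=[N:7][C:6](C(C)C)=[CH:1]1`. The two new bonds C8-C1 and N7-C6 close a ring of five atoms. C1-C6 is drawn triple in the alkyne and double in the ring, and C8-N2 drops to a single bond. The one change, then, sits directly on C8, an atom that gains a bond.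

What would you expect from the structures alone? The forecaster reasoned that an ethyl group on C8 would push electron density onto that carbon and raise the energy of the occupied frontier orbital of the dipole. The forecaster expected this to strengthen the interaction with the alkyne at the forming C8-C1 bond. The forecaster assumed that bending the substituted diazo compound toward the alkyne would eat into this advantage and would leave part of it standing. The forecaster concluded that the ethyl member would have the lower barrier, and it judged how wide the gap would be. Unless something else is named, barriers are counted from the separated molecules and given in electronic energy, in the gas phase, at ωB97M-V/def2-TZVP//B3LYP-D3(BJ)/def2-SVP. On the direction of the effect, the blind forecast that the ethyl member would have the lower barrier holds: the barrier in electronic energy above the separated molecules at ωB97M-V/def2-TZVP//B3LYP-D3(BJ)/def2-SVP in the gas phase for the ethyl member, 13.9 kcal/mol, is lower than that for the hydrogen member, 16.9 kcal/mol. The blind forecast of 1.5 kcal/mol for the gap by which the ethyl member would lie below the other, both barriers taken in electronic energy above the separated molecules at ωB97M-V/def2-TZVP//B3LYP-D3(BJ)/def2-SVP in the gas phase, came out 1.5 kcal/mol too small, which counts as a hit.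

How far apart do the two barriers stand? The barrier in electronic energy above the separated molecules at ωB97M-V/def2-TZVP//B3LYP-D3(BJ)/def2-SVP in the gas phase of the ethyl member lies 3.0 kcal/mol below that of the hydrogen member.

Now go to the transition state of each member. By bond order is meant the Wiberg bond order in the IAO basis, by charge the IAO charge, at B3LYP-D3(BJ)/def2-SVP. Begin at C8, the atom that carries the change: the charge on C8 at the transition state of the hydrogen member, -0.29 e, is more negative than that at the transition state of the ethyl member, -0.13 e. What about the forming bonds and the other reacting atoms? The two members are about the same in the mean share of their change in bond order that the two forming bonds have made, the charge on N7, the charge on C1, the charge on C6 and the synchronicity, all at the transition state. And where on the path does each saddle point stand? The transition state is early in both members.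

Where does the step end? The ethyl member ends at `CC[C@@H]1C=C(C(C)C)N=N1`, the hydrogen member at `CC(C)C1=CCN=N1`. For these two ends, the reaction energy in electronic energy between the separate, relaxed molecules of the two sides at ωB97M-V/def2-TZVP//B3LYP-D3(BJ)/def2-SVP in the gas phase for the ethyl member, -60.0 kcal/mol, is lower than that for the hydrogen member, -57.9 kcal/mol.

One last comparison is for you to weigh: the barrier in electronic energy above the separated molecules at B3LYP-D3(BJ)/def2-SVP in the gas phase for the hydrogen member, 13.4 kcal/mol, is higher than that for the ethyl member, 10.4 kcal/mol.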